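Here is the problem on the board: `[C-:1]#[O+:2].[H]/N=[C:3](\C)[N:9]=[C:5]=N>>[H]/N=[C:5]([N:9]=[C:1]=[O:2])/[C:3](C)=N/[H]`. For this step we want the height of the barrier, and the lengths of N9-C1, C5-C3 and C3-N9 at the transition state. The energies are electronic energies at B3LYP-D3/TZVP in the gas phase, each side as the set optimised it, each molecule on its own: the energies and the saddle point come from the RGD1 data set, which assigned the saddle point to this reaction with a trained classifier and reports no path followed from it at a DFT level. Ours are the bond orders (Wiberg, IAO basis) and the IAO charges, at B3LYP-D3(BJ)/def2-SVP on the set's geometries.

We read the structures side by side. One reactant is carbon monoxide, `[C-:1]#[O+:2]`, with carbon C1 and oxygen O2. The other, `[H]/N=[C:3](\C)[N:9]=[C:5]=N`, has N9 sitting between two carbons: C3, which bears the methyl group and an imine nitrogen, and C5, the middle carbon of the cumulated unit. In the product, `[H]/N=[C:5]([N:9]=[C:1]=[O:2])/[C:3](C)=N/[H]`, N9 holds C1 and is part of an isocyanate group, and C5 is bonded directly to C3. In words: N9-C1 forms, C5-C3 forms, and C3-N9 breaks. In effect C3 changes its neighbour from N9 to C5, while N9 takes up C1.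

What does the saddle point look like in its three distances? The optimised structure has lengths of 1.83 Å for N9-C1 and 1.76 Å for C5-C3 and 2.01 Å for C3-N9 at the transition state.

How far has each of these bonds come in bond order? For the bond that breaks, C3-N9 stands at 76% of its change in bond order. For the two that form, C5-C3 stands at 55% of its change in bond order, and N9-C1 stands at 31% of its change in bond order. On the pair at nitrogen: C3-N9 is further along than N9-C1 at the transition state.

What kind of transition state is this, taken over all three bonds? We find that the three forming and breaking bonds have made 54% of their change in bond order on average at the transition state, and this is a central transition state.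

How high is the climb? The calculation gives a barrier above the separate reactants that comes to 71.7 kcal/mol. And where does the product side lie? The step has a reaction energy that comes to -17.7 kcal/mol. For the way back we read a reverse barrier of 89.4 kcal/mol above the product.

In short: a barrier of 71.7 kcal/mol above the separate reactants at B3LYP-D3/TZVP; N9-C1 at 1.83 Å and C5-C3 at 1.76 Å and C3-N9 at 2.01 Å at the transition state.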